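`C[N+:7](=[CH2:1])[N-:4]C(=O)C(F)(F)F.C[C:8]#[C:5]Br>>C[N:7]1[CH2:1][C:8](C)=[C:5](Br)[N:4]1C(=O)C(F)(F)F`

`C[N+:7](=[CH2:1])[N-:4]C(=O)C(F)(F)F.C[C:8]#[C:5]C(F)(F)F>>C[N:7]1[CH2:1][C:8](C)=[C:5](C(F)(F)F)[N:4]1C(=O)C(F)(F)F`

One class holds both reactions shown: taken from left to right as drawn, either one is a 1,3-dipolar cycloaddition of an azomethine imine to an alkyne.

Both reactions start from one and the same azomethine imine on the left-hand side: a chain running C1, N7, N4, with a methylene end at C1, a methyl group on the positively charged N7, and a trifluoroacetyl group on the negatively charged N4. The other molecule on the left-hand side is an alkyne in both cases, with its triple bond between C8 and C5 and a methyl group on C8. The one group that is changed sits on C5: a bromine atom in the bromo member, a trifluoromethyl group in the trifluoromethyl member.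

Each right-hand side is a single molecule with a five-membered ring. Drawing the two sides next to each other, a chemist finds two new bonds: C1-C8 forms and N4-C5 forms. C1-N7, a double bond on the left, drops to a single bond. C8-C5, a triple bond on the left, drops to a double bond. The formal charges on N7 and N4 are gone. C5 is thus itself one of the atoms whose bonds change, and the changed group stands directly on it on both sides: on the left at one end of the triple bond, on the right on a ring carbon bonded to N4.

A difference of 1.0 kcal/mol or less is too close to call; above that, the lower reaction energy is the more negative or less positive one; structures are not part of the comparison: reactants and products are those of B3LYP-D3(BJ)/def2-SVP, and so are the harmonic frequencies; the four reaction energies are computed at B3LYP-D3(BJ)/def2-SVP for the gas phase; right-hand side less left-hand side, taken between the separate, relaxed molecules of the two sides: that is either member's reaction energy; free energy is meant at 298.15 K, with each molecule as an ideal gas at 1 atm; two molecules end as one in both reactions: translation and rotation are given up for vibration, a loss of entropy that the free energy counts and the electronic energy does not.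

Taken in electronic energy, the reaction energy is -55.7 kcal/mol in the bromo member's case and -58.7 kcal/mol in the trifluoromethyl member's; the two differ by 3.0 kcal/mol, with the trifluoromethyl member the lower.

The bromo member has a reaction energy of -38.5 kcal/mol in free energy, the trifluoromethyl member one of -39.8 kcal/mol, so that the trifluoromethyl member lies 1.3 kcal/mol lower.

Subtracting the bromo member's reaction energy from the trifluoromethyl member's gives the energy of a formal exchange: the trifluoromethyl member's reaction forwards, the bromo member's backwards.

The shifts from electronic energy to free energy are +17.2 kcal/mol (the bromo member) and +18.9 kcal/mol (the trifluoromethyl member); the difference was -3.0 kcal/mol and becomes -1.3 kcal/mol: a change of 1.7 kcal/mol.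

Within the class (263 counted pairs from 257 reactions), one reaction energy shifts by 18.0 kcal/mol and a pair's difference by 0.5 kcal/mol (median sizes); in eight pairs out of ten the difference changes by 1.0 kcal/mol at most; a lower member can be named in electronic energy in 197 pairs: in free energy the same member is lower in 194, the other in none, and the call is too close in 3; the pairs counted for the class include this pair.

Looking ahead to the next pair of this class, no correction is applied: the difference in electronic energy is taken over in free energy, and eight times out of ten that misses by 1.0 kcal/mol or less; of the 197 ranked pairs the ranking survives in 194; single reaction energies are shifted at least twice as much, 18.0 kcal/mol against 0.5 kcal/mol in the median; agreement between the two settings is counted; the accuracy of the harmonic treatment is a separate matter.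

Carried over unchanged, this pair's difference would be off by 1.7 kcal/mol, outside the 1.0 kcal/mol allowed; and the trifluoromethyl member keeps the lower reaction energy from electronic energy to free energy.

How often such an estimate holds was counted on some computed cases of the class; for further cases it may hold less often.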